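The bonds to be made and broken are read off the drawn reaction, `c1cc(/[CH:9]=[CH:7]/[CH2:8][O:4][CH:5]=[CH2:2])ccn1>>c1cc([C@H:9]([CH2:2][CH:5]=[O:4])[CH:7]=[CH2:8])ccn1`: C2-C9 forms and O4-C8 breaks.

As drawn, from left to right, this step is a Claisen-type [3,3]-sigmatropic rearrangement of an allyl vinyl or allyl aryl ether, sulfide or amine.

In the reactant, atoms C2, C5, O4, C8, C7 and C9 make up an open chain, with C2 and C9 as its two ends. On one side of the ether oxygen O4 stands a vinyl group, with C5 bonded to the oxygen and C2 as its methylene end. On the other side stands the methylene carbon C8, joined to C7, which is double-bonded to C9. C9 carries one hydrogen and a pyridine ring, attached through the ring carbon opposite the nitrogen, and this ring is drawn trans to C8 across the double bond. The product is an aldehyde that also holds a vinyl group: C5 is the aldehyde carbon, O4 is its carbonyl oxygen, and C2 is a methylene carbon between C5 and C9. C5-O4 rises to a double bond and C2-C5 drops to a single bond. C8-C7 rises to a double bond and C7-C9 drops to a single bond, with C8 as the methylene end of the new vinyl group. C9 bears four different groups in the product, namely hydrogen, the pyridine ring, C2 and C7, and the drawing shows one configuration at this stereocentre.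

Reaction energies are differences between the reactant and the product, each at its lowest located minimum; both levels are run on one set of geometries, from B3LYP-D3(BJ)/def2-SVP; all energies are electronic energies in the gas phase. This step's reaction energy is -11.0 kcal/mol at M06-2X/def2-TZVP and -14.2 kcal/mol at ωB97M-V/def2-TZVP; that is a shift of -3.2 kcal/mol. Among the 2,197 steps counted for this class, the same change of level shifts the reaction energy by -2.6 kcal/mol in the median, by -3.4 kcal/mol to -1.4 kcal/mol in eight of ten; this step is among those counted and lies inside that span. With a further step of this class in hand, the reaction energy at ωB97M-V/def2-TZVP is estimated as the one at M06-2X/def2-TZVP less 2.6 kcal/mol, allowing 1.2 kcal/mol, as far as that span reaches from the median; such a margin covers the move from one level to the other and says nothing of the error left at the second. Applied to this step, the rule turns -11.0 kcal/mol into -13.6 kcal/mol (less 2.6 kcal/mol); the value computed at ωB97M-V/def2-TZVP is -14.2 kcal/mol; the difference, 0.6 kcal/mol, is inside the margin.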